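The forecaster could see the drawn structures, the bonds that change, the level and the medium; it could see no computed number. The step as drawn is `O=[N+]([O-])c1cccc([N:6]=[N+:1]=[N-:3])c1.c1coc([C:9]#[CH:7])n1>>O=[N+]([O-])c1cccc(-[n:6]2[n:1][n:3][cH:7][c:9]2-c2ncco2)c1`. As drawn, from left to right, this step is a 1,3-dipolar cycloaddition of an azide to an alkyne. Partner A is `[N-:3]=[N+:1]=[N:6]c1cccc([N+](=O)[O-])c1`, which bears N1, N3 and N6, and partner B is `[CH:7]#[C:9]c1ncco1`, which bears C7 and C9.

Reading the drawing, N6 is the azide nitrogen on the aryl ring and N3 is the free end of the azide. A nitro group stands meta to the azide on that ring. C7 is the alkyne carbon that carries hydrogen, and C9 carries the oxazole ring. Two bonds form, N6-C9 and N3-C7. The product has a five-membered ring with three nitrogens in a row.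

The forecaster reasoned that the nitro group would pull electron density out of the azide. It reasoned that the oxazole would withdraw mildly. Neither partner should be strongly polarized in a way that suits the other, and the forecaster concluded that neither frontier orbital pairing would stand out. The forecaster reasoned that the complex of the two partners would add some stabilization to overcome, and it inferred a figure for the barrier from there.

For the lengths, the forecaster reasoned that N3 would be the more reactive end of the azide and that C7 would be the more open end of the alkyne. It expected N3-C7 to be the shorter forming bond. N6-C9 was expected to be the longer one because it would join the two substituted atoms. Forming a triazole from an azide should release a lot of energy, and the forecaster concluded that the transition state would be early.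

Now for the structure itself. The saddle point of the calculation shows N6-C9 at 2.31 Å at the transition state. The forecast of 2.32 Å for N6-C9 is 0.01 Å longer than the calculated value and counts as a hit. At the terminal end of the alkyne, the optimised structure has N3-C7 at 2.06 Å. The forecast of 2.20 Å for N3-C7 is 0.14 Å longer than the calculated value and counts as a hit. The path ends with N6-C9 at 1.37 Å at the product end of the path and N3-C7 at 1.36 Å.

Lengths alone give a chemist only part of the story, and for the state of the bonds, by bond order is meant the Wiberg bond order in the IAO basis, by charge the IAO charge, at B3LYP-D3(BJ)/def2-SVP. How far have the bonds come? The saddle point carries a bond order of 0.21 for N6-C9 at the transition state and a bond order of 0.36 for N3-C7. Inside the two partners it carries a bond order of 2.10 for N1-N3 and a bond order of 2.47 for C9-C7. N6-C9 stands at 17% of its change in bond order, and N3-C7 stands at 26% of its change in bond order. The two forming bonds have made 22% of their change in bond order on average. The blind forecast that the transition state would be early holds: the transition state is early. Along the path the bonds change in one stage, and the calculation assigns a synchronicity of 0.80 at the transition state.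

That leaves the energy, which is what decides how a chemist would plan around this step. On the convention used from here on, what follows is electronic energy at ωB97M-V/def2-TZVP on geometries from B3LYP-D3(BJ)/def2-SVP in the gas phase, with each barrier counted from the complex of the two partners, wherever nothing else is named. Across the whole step the calculation gives a -64.8 kcal/mol reaction energy at ωB97M-V/def2-TZVP//B3LYP-D3(BJ)/def2-SVP in the gas phase, in electronic energy, between the minima at the two ends of the path. The cost of reaching the saddle point can be split between the two partners: the 19.9 kcal/mol of electronic energy to distort partner A, the 7.7 kcal/mol of electronic energy to distort partner B and the electronic interaction energy of -16.9 kcal/mol between them add up to the barrier of 10.7 kcal/mol in electronic energy above the separated molecules at B3LYP-D3(BJ)/def2-SVP in the gas phase. The main figure for the climb is a 25.4 kcal/mol barrier at ωB97M-V/def2-TZVP//B3LYP-D3(BJ)/def2-SVP in the gas phase, in electronic energy, above the complex of the two partners. The blind forecast of 24.0 kcal/mol for the barrier in electronic energy above the complex of the two partners at ωB97M-V/def2-TZVP//B3LYP-D3(BJ)/def2-SVP in the gas phase lies 1.4 kcal/mol under the calculated value and counts as a hit.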